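A: In `N#CC/[CH:1]=[CH:3]/[CH2:8][O:5][CH:4]=[CH2:2]`, C1 carries a cyanomethyl group and stands in a trans double bond to C3. C3 is joined to the methylene C8, and C8 is bonded to O5. On its other side O5 carries C4, which is double-bonded to the methylene end C2.

B: Which bonds must change?

A: C2-C1 forms and O5-C8 breaks. C4-O5 rises to a double bond, and so does C8-C3. C2-C4 and C3-C1 each drop to a single bond. The whole step reads `N#CC/[CH:1]=[CH:3]/[CH2:8][O:5][CH:4]=[CH2:2]>>N#CC[C@H:1]([CH2:2][CH:4]=[O:5])[CH:3]=[CH2:8]`.

B: Then where do the two paths part, if the bonds are the same?

A: They part in the shape of the transition state. On both paths the reacting atoms C1, C3, C8, O5, C4 and C2 form a ring of six atoms. That ring is a boat on one path and a chair on the other. As drawn, the boat path ends at `[CH2:8]=[CH:3][C@H:1](CC#N)[CH2:2][CH:4]=[O:5]` and the chair path at `[CH2:8]=[CH:3][C@@H:1](CC#N)[CH2:2][CH:4]=[O:5]`, but these two structures are mirror images, and each path gives both.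

B: What would one expect from the structures alone?

A: The forecaster reasoned that a chair would let the cyanomethyl group sit pseudo-equatorial, clear of the vinyl ether half. The forecaster argued that a boat would eclipse the forming and breaking bonds and, mistakenly, that it would bring that group into flagpole contact; the boat's flagpole positions are in fact on C3 and C4, not on C1. The forecaster thought that nothing in the open chain would force the boat. The forecaster expected that the chair path would have the lower barrier, and that the penalty for the boat would come mainly from the eclipsing and that supposed flagpole contact. Energies are given in electronic energy at ωB97M-V/def2-TZVP//B3LYP-D3(BJ)/def2-SVP in the gas phase, unless something else is named, and a barrier is counted from the reactant at its lowest located minimum. On the ordering of the two paths, the blind forecast that the chair path would have the lower barrier holds: the barrier in electronic energy above the reactant at its lowest located minimum at ωB97M-V/def2-TZVP//B3LYP-D3(BJ)/def2-SVP in the gas phase on the boat path, 38.0 kcal/mol, is higher than that on the chair path, 34.5 kcal/mol. The blind forecast of 6.0 kcal/mol for the gap by which the chair path would lie below the other, both barriers taken in electronic energy above the reactant at its lowest located minimum at ωB97M-V/def2-TZVP//B3LYP-D3(BJ)/def2-SVP in the gas phase, came out 2.5 kcal/mol too large.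

B: Can we have the two paths set side by side?

A: The barrier in electronic energy above the reactant at its lowest located minimum at ωB97M-V/def2-TZVP//B3LYP-D3(BJ)/def2-SVP in the gas phase of the chair path lies 3.5 kcal/mol below that of the boat path. In the calculation, the chair path is favoured over the boat path, of the paths computed.

B: And the two products?

A: The reaction energy in electronic energy between the separate, relaxed molecules of the two sides at ωB97M-V/def2-TZVP//B3LYP-D3(BJ)/def2-SVP in the gas phase on the boat path, -18.1 kcal/mol, and that on the chair path, -18.1 kcal/mol, are about the same.

B: What do the two saddle points look like?

A: The boat path comes to lengths of 2.40 Å for C2-C1 and 1.97 Å for O5-C8 at the boat transition state. The chair path comes to lengths of 2.34 Å for C2-C1 and 1.93 Å for O5-C8 at the chair transition state.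

B: Which bond orders do you use to judge them?

A: The bond orders are of Wiberg's kind, in the IAO basis, at B3LYP-D3(BJ)/def2-SVP.

B: How far have the bonds come, then?

A: The mean share of their change in bond order that the two forming and breaking bonds have made at the boat transition state, 45%, and that at the chair transition state, 43%, are about the same. As for where each saddle point stands on its path, the transition state is central in both paths.

B: Which of the two bonds has moved further on each path?

A: O5-C8 is further along than C2-C1 at the boat transition state, and at the chair transition state, O5-C8 is further along than C2-C1.

B: How even is the change across the ring?

A: On that question, the synchronicity at the boat transition state, 0.68, is smaller than that at the chair transition state, 0.74.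

B: Does the C2-C1 distance at the transition state go along with the barrier here?

A: In this pair the lower barrier in electronic energy above the reactant at its lowest located minimum at ωB97M-V/def2-TZVP//B3LYP-D3(BJ)/def2-SVP in the gas phase goes with the shorter C2-C1 distance at the transition state.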